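The question is what the barrier of the step `C=C/[C:6](CC(C)C)=[CH:4]\[CH:8]=[CH:2]/[CH3:3]>>C=C[C@H:6](CC(C)C)/[CH:4]=[CH:8]\[CH:2]=[CH2:3]` amounts to, and which numbers can rightly carry that name.

The bond H3-C6 has to form and the bond H3-C3 has to break. H3 starts on C3, the methyl end of the chain, and ends on C6, the carbon that bears the vinyl group and the isobutyl group. The chain between these two atoms is rewritten as well: C3-C2 rises to a double bond, C8-C4 rises to a double bond, C2-C8 drops to a single bond and C4-C6 drops to a single bond. C6 starts as a member of a double bond and ends with four different substituents, the former H3 among them, while C3 ends as a methylene end.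

The step drawn here, read from left to right, is a [1,5]-sigmatropic hydrogen shift.

Three things are open. How high does the saddle point stand above the reactant? From which minimum does the count begin? How far does the number move when the same geometries are taken to another level?

Unless the sentence names something else, read every energy as electronic energy at ωB97M-V/def2-TZVP on geometries from B3LYP-D3(BJ)/def2-SVP in the gas phase and every barrier as measured from the reactant at its lowest located minimum.

On that footing, the step has a 43.5 kcal/mol barrier above the reactant at its lowest located minimum, in electronic energy at ωB97M-V/def2-TZVP//B3LYP-D3(BJ)/def2-SVP in the gas phase.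

The count can begin elsewhere. The path itself opens from a minimum of its own, and that minimum is a starting point in its own right. From it, the same saddle point carries a 37.5 kcal/mol barrier above the minimum at the reactant end of the path, in electronic energy at ωB97M-V/def2-TZVP//B3LYP-D3(BJ)/def2-SVP in the gas phase.

Now the level, with the geometries held fixed. On the geometries optimised at B3LYP-D3(BJ)/def2-SVP, the saddle point's and those of the minima on both sides, the barrier in electronic energy above the reactant at its lowest located minimum in the gas phase comes to 42.0 kcal/mol at B3LYP-D3(BJ)/def2-SVP, 43.7 kcal/mol at B3LYP-D3(BJ)/6-31G(d), 44.1 kcal/mol at M06-2X/def2-TZVP and 43.5 kcal/mol at ωB97M-V/def2-TZVP.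

Each shift that comes next is counted against the level on which those geometries were optimised. In electronic energy in the gas phase, the change from B3LYP-D3(BJ)/def2-SVP to B3LYP-D3(BJ)/6-31G(d)//B3LYP-D3(BJ)/def2-SVP raises the barrier, counted from the reactant at its lowest located minimum, by 1.7 kcal/mol. Alongside it, in electronic energy in the gas phase, the change from B3LYP-D3(BJ)/def2-SVP to M06-2X/def2-TZVP//B3LYP-D3(BJ)/def2-SVP raises the barrier, counted from the reactant at its lowest located minimum, by 2.1 kcal/mol.

Where does the step lead? The step closes with a 3.2 kcal/mol reaction energy between the minima at the two ends of the path, in electronic energy at B3LYP-D3(BJ)/def2-SVP in the gas phase. It also shows a 1.4 kcal/mol reaction energy between the minima at the two ends of the path, in electronic energy at ωB97M-V/def2-TZVP//B3LYP-D3(BJ)/def2-SVP in the gas phase.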